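`C=[C:4]1[O:3][C:9](=O)N[N:7]1C`

I start with the bonds. N7-C9 forms. C9-O3 breaks. N7-C4 breaks. That is the whole ledger of bonds made and lost, and I want it fixed in my head while I look at the molecule itself.

The reactant is `C=[C:4]1[O:3][C:9](=O)N[N:7]1C`. It is a ring of five atoms. I walk round it: C4, then O3, then C9, then a nitrogen that carries a hydrogen, then N7, and back to C4. C4 carries a methylene group outside the ring. C9 carries a carbonyl oxygen. N7 carries a methyl group.

The products are `C[N:7]1N[C:9]1=O` and `C=[C:4]=[O:3]`. The first is a ring of three atoms made of N7, its neighbouring nitrogen and C9. The second holds C4, O3 and the methylene carbon in a row. So C4 and O3 leave as a pair, and N7 and C9, which stand across the ring from each other, become direct neighbours. C4-O3 is drawn single in the reactant and double in the product: it rises to a double bond. The reacting atoms are C4, O3, C9 and N7, and at the transition state they form a ring of four atoms.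

Now my questions. Where on the path does the transition state lie? Do the bonds change in one go, or one after the other? How high is the barrier?

Two conventions, then I go. On bond orders: bond orders are Wiberg bond orders in the IAO basis. On energies: unless something else is named, an energy here is an electronic energy at B3LYP-D3(BJ)/def2-SVP in the gas phase, and a barrier is counted from the minimum at the reactant end of the path.

I begin at the reactant end of the stretch. I look at how far N7 stands from C9 across the ring, and at the two ring bonds that have to go. The calculation finds that at 1% of the stretch of the path in which the bonds change the electronic energy at B3LYP-D3(BJ)/def2-SVP in the gas phase is 33.5 kcal/mol above the minimum at the reactant end of the path, with N7-C9 at 2.02 Å (bond order 0.07), C9-O3 at 1.45 Å (0.88), N7-C4 at 1.39 Å (1.07).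

Next I ask for the top. On its position, the transition state lies at 48% of the stretch of the path in which the bonds change. I take a point of the path beside that place and look at the same atoms again: at 50% of the stretch of the path in which the bonds change the electronic energy at B3LYP-D3(BJ)/def2-SVP in the gas phase is 67.0 kcal/mol above the minimum at the reactant end of the path, with N7-C9 at 1.54 Å (bond order 0.68), C9-O3 at 2.21 Å (0.15), N7-C4 at 1.54 Å (0.79).

Now the sequence. N7 takes part in two of the changes, one bond to C9 and one to C4. Which of these two goes first? In the computed path, along the path N7-C9 changes before N7-C4. And the two bonds that break? Here along the path C9-O3 changes before N7-C4.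

I move on to the product end. What to look at there is the small ring at N7 and C9, and the distance of C4 and O3 from their old partners. In the optimised path, at 99% of the stretch of the path in which the bonds change the electronic energy at B3LYP-D3(BJ)/def2-SVP in the gas phase is 55.5 kcal/mol above the minimum at the reactant end of the path, with N7-C9 at 1.38 Å (bond order 0.98), C9-O3 at 2.83 Å (0.00), N7-C4 at 2.25 Å (0.15).

The height is still open. The path itself has a barrier in electronic energy above the minimum at the reactant end of the path at B3LYP-D3(BJ)/def2-SVP in the gas phase that comes to 67.1 kcal/mol. A second level on the same geometries yields a barrier in electronic energy above the minimum at the reactant end of the path at ωB97M-V/def2-TZVP//B3LYP-D3(BJ)/def2-SVP in the gas phase that comes to 67.3 kcal/mol.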